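What is the barrier of this step in two kinds of calculation, and what allowance belongs on a next step of its kind?

Start with the drawing, `C[C:3](=O)[O:6][CH:1](C)[NH2:9]>>C[CH:1]=[O:6].C[C:3](=O)[NH2:9]`, and with what sits on the reacting atoms. C1 bears a methyl group, a hydrogen, the amino group with its nitrogen N9, and the oxygen O6; next to O6 stands C3, the carbonyl carbon of an acetyl group. In this step a carbon-nitrogen bond forms, a carbon-nitrogen bond breaks, a carbon-oxygen bond breaks and a carbon-oxygen single bond becomes a double bond; the steps of its class, steps that start from one molecule, taken from two public data sets and computed anew, all share this pattern of bonds between the same elements. For the class it counts which bonds change and which of them share an atom, nothing else in the molecule; no member has more than 10 non-hydrogen atoms.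

Now take the atoms of the drawing in turn. The reactant is an ester, and the carbon on its single-bonded oxygen also holds an amino group. O6 links C1 to C3, and N9 is bonded to C1, while C3 and N9 share no bond as drawn. The bond C3-N9 forms. C3-O6 breaks, and C1-N9 breaks. C1-O6 rises to a double bond. At the saddle point C1, O6, C3 and N9 form a ring of four atoms. One molecule gives two: an aldehyde, whose new double bond joins C1 to O6, and an amide, in which C3 now bears N9 where O6 stood.

Geometries from B3LYP-D3(BJ)/def2-SVP; on them electronic energies in the gas phase, barriers from the minimum at the reactant end of the path. This step's barrier is 50.7 kcal/mol at M06-2X/def2-TZVP and 48.9 kcal/mol at ωB97M-V/def2-TZVP: it moves by -1.8 kcal/mol. Eight of ten of the 128 steps of its class computed alike show a move between -3.8 kcal/mol and -1.5 kcal/mol, with a median of -2.5 kcal/mol: this step lies inside that span. For a next step computed alike expect the barrier at ωB97M-V/def2-TZVP within 1.3 kcal/mol of its barrier at M06-2X/def2-TZVP plus the class's median: of the steps counted, eight of ten or more bear that out. Two distances for this step: 1.8 kcal/mol between its barriers at M06-2X/def2-TZVP and at ωB97M-V/def2-TZVP as they stand, 0.7 kcal/mol once the median is added (48.2 kcal/mol): the latter is within the allowance. This step is one of the 128 steps counted.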